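`O=Cc1cccc([C:1]#[N+:2][S-:8])c1.C[CH:5]=[CH2:4]>>C[C@@H:5]1[S:8][N:2]=[C:1](c2cccc(C=O)c2)[CH2:4]1`

`O=Cc1cccc([C:1]#[N+:2][S-:8])c1.CO[CH:5]=[CH2:4]>>CO[C@@H:5]1[S:8][N:2]=[C:1](c2cccc(C=O)c2)[CH2:4]1`

Read from left to right, both reactions drawn here are of one class: each is a 1,3-dipolar cycloaddition of a nitrile sulfide to an alkene.

Both the methyl member and the methoxy member start from the same nitrile sulfide: a benzene ring with an aldehyde group on one carbon and the chain C1, N2, S8 on the carbon meta to it. C1 is joined to the ring and has a triple bond to N2, which carries the formal plus charge; S8, at the end of the chain, carries the formal minus charge. The aldehyde group is drawn unchanged on both sides of the arrow. The other molecule is a small alkene with a methylene end, C4, double-bonded to C5. In both members two bonds form: C1-C4 and S8-C5. C4-C5 drops to a single bond, and C1-N2, drawn triple in the nitrile sulfide, is drawn double in the product. No atom leaves either molecule, and no bond breaks entirely. The one group that differs stands on C5, an atom that takes a new bond, so the change sits directly on a reacting atom. The alkene of the methyl member is propene, with a methyl group on C5. The alkene of the methoxy member is methyl vinyl ether, with a methoxy group joined to C5 through its oxygen. Each product is a five-membered ring of S8, N2, C1, C4 and C5, with the aldehyde-bearing benzene ring on C1, two hydrogens on C4, and the methyl or methoxy group on C5.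

No lower barrier is named where the two lie within 1.0 kcal/mol; either member's barrier starts from the separated molecules; every barrier below is computed at B3LYP-D3(BJ)/def2-SVP in the gas phase; both kinds of energy rest on the geometries computed at B3LYP-D3(BJ)/def2-SVP, and the harmonic frequencies are computed there too; for the free energies every molecule counts as an ideal gas at 1 atm and 298.15 K; the free energy, unlike the electronic energy, counts that two separate molecules give up free motion to reach one saddle point.

The barriers in electronic energy are 4.2 kcal/mol for the methyl member and 2.9 kcal/mol for the methoxy member: the methoxy member has the lower barrier, by 1.3 kcal/mol.

The methyl member comes to a barrier of 17.2 kcal/mol in free energy, the methoxy member to one of 15.4 kcal/mol; the gap is 1.8 kcal/mol, and the lower barrier is the methoxy member's.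

Going from electronic energy to free energy, the barrier of the methyl member moves by +13.0 kcal/mol, that of the methoxy member by +12.5 kcal/mol: the gap (the methoxy member's barrier less the methyl member's) goes from -1.3 kcal/mol to -1.8 kcal/mol and so moves by 0.5 kcal/mol.

Over 522 counted pairs, made of 364 reactions of this class, by size, the median move is 13.0 kcal/mol for a barrier and 0.5 kcal/mol for a gap, and eight gaps of ten move by 1.0 kcal/mol or less; where the gap is called in electronic energy, in 284 pairs, the order holds in free energy in 229, turns in 1 and is too close to call in 54; this pair is one of those counted.

When a further pair of the class is taken up, the estimate of the gap in free energy is the gap in electronic energy, to within 1.0 kcal/mol in eight cases of ten; a barrier by itself moves by 13.0 kcal/mol in the median, at least twice as far as a gap (0.5 kcal/mol); what is counted is what the change of the kind of energy does to a pair's gap, not the error of the harmonic treatment.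

This pair's own move of the gap, 0.5 kcal/mol, lies within the 1.0 kcal/mol that covers eight cases of ten; the pair's order holds: the methoxy member has the lower barrier in electronic energy and in free energy.

How often such an estimate holds was counted on some computed cases of the class; for further cases it may hold less often.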